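Which groups sit on or next to the reacting atoms? The drawing to read is `C[C@H]1C[C@@H:2](C)[CH2:6][O:1]1>>C[C@@H](C[CH2:2]C)[O+:1]=[CH-:6]`.

A carbon-hydrogen bond forms, a carbon-carbon bond breaks, a carbon-hydrogen bond breaks and a carbon-oxygen single bond becomes a double bond: this pattern the step shares with the other members of its class, steps that start from one molecule, all from two public data sets, all recomputed at one level. For the class it counts which bonds change and which of them share an atom, nothing else in the molecule; no member has more than 10 non-hydrogen atoms.

What is the starting molecule? It is a tetrahydrofuran with two methyl groups: a saturated ring of five atoms, four carbons and O1. On one side O1 carries C6, and on the other a ring carbon with a methyl group and one hydrogen.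

What sits at the reacting atoms? C6 is a methylene carbon between O1 and C2, and H6 is one of its two hydrogens. C2 is a ring carbon bearing one hydrogen and a methyl group, and its other ring neighbour is a methylene carbon.

Which bonds change? C6-H6 breaks and C2-H6 forms, with H6 ending on C2. C2-C6 breaks in the same step. C6-O1 rises to a double bond. At the saddle point three of the four named atoms form a ring, and the other labelled atom lies outside it.

What is new in the product? It has no ring. O1 bears a formal positive charge and a double bond to C6, and C6 bears one hydrogen and a formal negative charge. C2 is now a methylene carbon in an open saturated chain of five carbons, bearing the former H6, its original hydrogen and its methyl group.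

One level throughout, B3LYP-D3(BJ)/def2-SVP, geometries and harmonic frequencies included; 298.15 K, an ideal gas at 1 atm; in this class one molecule passes through the saddle point; each barrier is taken from the minimum at the reactant end of the path. A free energy of activation holds more than the electronic barrier: the changes in zero-point energy and thermal enthalpy, and the entropy change times minus the temperature. The electronic barrier of this step, 81.6 kcal/mol, becomes 77.3 kcal/mol in free energy: the correction amounts to -4.3 kcal/mol. 199 of this class's steps give a median correction of -4.2 kcal/mol; their middle four fifths span -6.1 kcal/mol to -3.2 kcal/mol; the step told here lies inside that range. An estimate for a further step of the class: its electronic barrier with 4.2 kcal/mol taken off, give or take 1.9 kcal/mol; at least four counted steps in five bear that out. For this step the median correction gives 77.4 kcal/mol, the computed barrier 77.3 kcal/mol: a gap of 0.1 kcal/mol, inside the margin.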